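What did the forecaster have in front of it? Only the two drawn structures, the list of bonds that change, the method and the question. It had no energy, no distance and no geometry from any calculation. I start from the same place.

I read the reactant, `C[C:2](=[CH2:1])/[C:6](O)=[C:4](\N)O`. Four carbons make a chain: C1, C2, C6, C4. C1 is a methylene end. C2 bears a methyl group. C6 bears a hydroxy group. C4 bears an amino group and a hydroxy group. Two double bonds are drawn in that chain. Now the product, `C[C:2]1=[C:6](O)[C@@:4](N)(O)[CH2:1]1`. C4-C1 forms, so a ring of four atoms closes. C6-C4 drops to a single bond. C6-C2 rises to a double bond. C2-C1 drops to a single bond. I count one new bond and nothing cut. That is all the drawing tells me.

Now the forecaster's line of thought. The forecaster reasoned that this is a four-electron ring closure of a conjugated diene. It reasoned that the two chain ends would have to twist so that they could overlap. The forecaster thought that the reactant would profit from its conjugation, and it thought that the groups on C4 and C6 would add to that. It expected the product to give up this conjugation and to pay for the small ring as well. The forecaster assumed that the two groups on C4 would help the transition state somewhat, so it expected a barrier under that of the bare diene closure. Because the forecaster judged the step to run against the energy, it expected a late transition state. For C4-C1 it expected a distance under a mere contact but over a single bond.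

I move to the calculation and take the geometry before anything else. At the saddle point the calculation gives C4-C1 measuring 2.25 Å at the transition state, with a single imaginary frequency of 426i cm-1. For the closed ring it gives C4-C1 measuring 1.60 Å at the product end of the path.

How far has the bonding moved? A convention is needed here: bond orders are Wiberg bond orders in the IAO basis and charges are IAO charges, at B3LYP-D3(BJ)/def2-SVP. The calculation gives a bond order of 0.46 for C4-C1 at the transition state, and C4-C1 has covered 46% of the way to its product bond order. Along the chain I find a bond order of 1.14 for C6-C4, a bond order of 1.52 for C6-C2 and a bond order of 1.28 for C2-C1. On the course of the change, along the path the bonds change in one stage.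

Do the two ends polarise? The calculation gives C4 with a charge of 0.31 e at the reactant end of the path and C1 with a charge of -0.36 e. At the saddle point it gives C4 with a charge of 0.32 e at the transition state and C1 with a charge of -0.39 e.

Now the energies, and again a convention: energies are given in electronic energy at ωB97M-V/def2-TZVP//B3LYP-D3(BJ)/def2-SVP in the gas phase, unless something else is named, and a barrier is counted from the minimum at the reactant end of the path. The calculation gives a 42.0 kcal/mol barrier in electronic energy above the minimum at the reactant end of the path at ωB97M-V/def2-TZVP//B3LYP-D3(BJ)/def2-SVP in the gas phase. For the step from end to end it gives a reaction energy of 9.1 kcal/mol in electronic energy between the minima at the two ends of the path at ωB97M-V/def2-TZVP//B3LYP-D3(BJ)/def2-SVP in the gas phase.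

I go through the items one at a time. On the distance: the blind forecast of 2.15 Å for C4-C1 at the transition state came out 0.10 Å too short, which counts as a hit. On the position of the saddle point: the blind forecast that the transition state would be late does not hold: this is a central transition state. On the height: the blind forecast of 38.0 kcal/mol for the barrier in electronic energy above the minimum at the reactant end of the path at ωB97M-V/def2-TZVP//B3LYP-D3(BJ)/def2-SVP in the gas phase came out 4.0 kcal/mol too low.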